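Which bonds have to be made and which broken in `C[N-:3][N+:4]#[C:7]c1ccc(F)cc1.C[C:6]#[C:9]Br>>C[n:3]1[n:4][c:7](-c2ccc(F)cc2)[c:6](C)[c:9]1Br`? Read the labels with me. You have to make two new bonds, C7-C6 and N3-C9, and nothing has to break outright. Now look at the partners. In the first molecule, N3 carries a methyl group and a formal minus charge, N4 carries a formal plus charge, and C7 carries the fluorophenyl group. C7-N4 is drawn as a triple bond. In the second molecule, C6-C9 is a triple bond, with a methyl group on C6 and bromine on C9. On the product side, N3, N4, C7, C6 and C9 make up a ring of five atoms, and C7-N4 and C6-C9 both lie in that ring. The step drawn here, read from left to right, is a 1,3-dipolar cycloaddition of a nitrile imine to an alkyne.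

Where does the geometry come from? The saddle point and the minima on both sides were optimised at B3LYP-D3(BJ)/def2-SVP in the gas phase, and at the saddle point the reacting atoms form a ring of five atoms. Every other level you meet today is a single point on those geometries. That leaves you with three open questions. How high is the barrier at each level? What is the reaction energy at each level? And how far does each of the other levels stand from the geometry's own level?

One convention before any number: unless the sentence names something else, read every energy as electronic energy at B3LYP-D3(BJ)/def2-SVP in the gas phase and every barrier as measured from the separated molecules. Start with the level of the optimisation, which yields a barrier of 5.4 kcal/mol at B3LYP-D3(BJ)/def2-SVP in the gas phase, in electronic energy, above the separated molecules. Swap the basis set on those geometries, and you get a barrier of 3.9 kcal/mol at B3LYP-D3(BJ)/6-31G(d)//B3LYP-D3(BJ)/def2-SVP in the gas phase, in electronic energy, above the separated molecules. Swap functional and basis set both, and you read a barrier of 10.9 kcal/mol at ωB97X-D/def2-TZVP//B3LYP-D3(BJ)/def2-SVP in the gas phase, in electronic energy, above the separated molecules.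

Now the reaction energies, in the same order of levels. The optimisation level yields a reaction energy of -113.2 kcal/mol at B3LYP-D3(BJ)/def2-SVP in the gas phase, in electronic energy, between the separate, relaxed molecules of the two sides. With the swapped basis set on those geometries, you get a reaction energy of -114.0 kcal/mol at B3LYP-D3(BJ)/6-31G(d)//B3LYP-D3(BJ)/def2-SVP in the gas phase, in electronic energy, between the separate, relaxed molecules of the two sides. The remaining level, on the same geometries, gives a reaction energy of -113.5 kcal/mol at ωB97X-D/def2-TZVP//B3LYP-D3(BJ)/def2-SVP in the gas phase, in electronic energy, between the separate, relaxed molecules of the two sides.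

Back to the saddle point: how far does each barrier stand from the geometry's own level? Take the swapped basis set again: with B3LYP-D3(BJ)/def2-SVP as the reference, B3LYP-D3(BJ)/6-31G(d)//B3LYP-D3(BJ)/def2-SVP gives a barrier, counted from the separated molecules, that is 1.5 kcal/mol lower, in electronic energy in the gas phase. Then the remaining level: with B3LYP-D3(BJ)/def2-SVP as the reference, ωB97X-D/def2-TZVP//B3LYP-D3(BJ)/def2-SVP gives a barrier, counted from the separated molecules, that is 5.5 kcal/mol higher, in electronic energy in the gas phase.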